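`C[C:9]#[N+:3][O-:8].C/[N:6]=[CH:5]/CCC#N`

Five atoms make up the ring in which the bonds change: C9, N3 and O8 from one molecule, C5 and N6 from the other. The reaction as drawn is `C[C:9]#[N+:3][O-:8].C/[N:6]=[CH:5]/CCC#N>>C[C:9]1=[N:3][O:8][C@@H:5](CCC#N)[N:6]1C`. As drawn, from left to right, this step is a 1,3-dipolar cycloaddition of a nitrile oxide to an imine.

In the left partner, `C[C:9]#[N+:3][O-:8]`, C9 carries a methyl group and is triply bonded to N3. N3 bears the formal positive charge and is bonded to O8, which bears the formal negative charge. C9, N3 and O8 thus form a chain of three atoms with C9 and O8 at its ends. In the right partner, `C/[N:6]=[CH:5]/CCC#N`, N6 carries a methyl group and is doubly bonded to C5, and C5 carries a hydrogen and a chain of two methylene groups that ends in the cyano group.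

Two bonds form, C9-N6 and O8-C5, and each of them joins one partner to the other. N6-C5 drops to a single bond. C9-N3 is drawn triple on the left of the arrow and double on the right, and the formal charges are gone from the drawing on the right. Read round the new ring of `C[C:9]1=[N:3][O:8][C@@H:5](CCC#N)[N:6]1C`, the atoms run C9, N3, O8, C5, N6 and back to C9. The methyl groups on C9 and N6 stand on neighbouring ring atoms, and the chain with the cyano group stands on C5, between O8 and N6.

For all that comes, the level is B3LYP-D3(BJ)/def2-SVP in the gas phase, the energies are given in electronic energy and a barrier is counted from the complex of the two partners, unless something else is named. In addition, by bond order is meant the Wiberg bond order in the IAO basis.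

Look at C9 and N6, and at O8 and C5: once 3% of the stretch of the path in which the bonds change lies behind, the electronic energy at B3LYP-D3(BJ)/def2-SVP in the gas phase has come to 9.6 kcal/mol above the complex of the two partners; C9-N6 measures 2.37 Å (bond order 0.08), O8-C5 measures 2.64 Å (0.05).

Where does the transition state lie? The transition state lies at 23% of the stretch of the path in which the bonds change.

How high does it stand? The saddle point carries a barrier of 14.8 kcal/mol above the complex of the two partners, in electronic energy at B3LYP-D3(BJ)/def2-SVP in the gas phase, and beside it stands a barrier of 16.3 kcal/mol above the complex of the two partners, in electronic energy at ωB97M-V/def2-TZVP//B3LYP-D3(BJ)/def2-SVP in the gas phase.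

Is this transition state early or late? Early or late is judged here by the bond orders: on average the two forming bonds have come 24% of their way at the transition state (early under 40%, late over 60%), which makes it early; the place on the way, in per cent of the stretch, is a second measure.

Do the two new bonds change together or one after the other? Along the path O8-C5 lags behind C9-N6. In numbers, C9-N6 is half changed at 33% of the stretch of the path in which the bonds change, and O8-C5 is half changed at 61% of that stretch. The path runs in two stages through a single transition state, with no minimum between them.

Back to the atom pairs C9, N6 and O8, C5: once 50% of the stretch of the path in which the bonds change lies behind, the electronic energy at B3LYP-D3(BJ)/def2-SVP in the gas phase has come to 1.3 kcal/mol below the complex of the two partners; C9-N6 measures 1.52 Å (bond order 0.89), O8-C5 measures 2.25 Å (0.38). From the point at 50% of that stretch the energy has 31.3 kcal/mol yet to fall to the minimum at the product end of the path. The calculation gives a -32.6 kcal/mol reaction energy between the minima at the two ends of the path, in electronic energy at B3LYP-D3(BJ)/def2-SVP in the gas phase.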